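How far does the barrier of this step differ from one level of theory to the next?

Two bonds have to be made in `O=[C:2]=[C:3](Cl)Cl.CC(C)(Br)[C:9]#[CH:8]>>CC(C)(Br)[C:9]1=[CH:8][C:3](Cl)(Cl)[C:2]1=O`: C3-C8 and C2-C9. Nothing is drawn as broken outright, so it pays to read the two molecules atom by atom. In the first, C2 is double-bonded to the oxygen and to C3, and C3 bears both chlorine atoms. In the second, C8 is the terminal carbon with its hydrogen, triple-bonded to C9, and C9 carries the carbon with the two methyl groups and the bromine. The product holds a four-membered ring of carbon atoms. C3-C2 drops to a single bond. C9-C8, triple on the left, stands double on the right. The step drawn here, read from left to right, is a [2+2] cycloaddition of a ketene with an alkyne to a cyclobutenone.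

Now to your question. The saddle point of this step and the minima on both sides were optimised at B3LYP-D3(BJ)/def2-SVP, and every other level here is a single point on those geometries. Energies are given in electronic energy at B3LYP-D3(BJ)/def2-SVP in the gas phase and a barrier is counted from the separated molecules, unless something else is named. Three questions are open. What does a change of basis set do to the barrier? What does the dispersion correction's absence do to the number? And what does another functional do?

Begin with the change of basis set alone: going from B3LYP-D3(BJ)/def2-SVP to B3LYP-D3(BJ)/6-31G(d)//B3LYP-D3(BJ)/def2-SVP, in electronic energy in the gas phase, moves the barrier, counted from the separated molecules, by 1.0 kcal/mol: the two values count as about the same. The next level keeps that basis set and has the dispersion correction removed. For that level, going from B3LYP-D3(BJ)/def2-SVP to B3LYP/6-31G(d)//B3LYP-D3(BJ)/def2-SVP, in electronic energy in the gas phase, raises the barrier, counted from the separated molecules, by 7.8 kcal/mol. The last level returns to the basis set of the geometry's own level and takes another functional. There, going from B3LYP-D3(BJ)/def2-SVP to PBE0-D3(BJ)/def2-SVP//B3LYP-D3(BJ)/def2-SVP, in electronic energy in the gas phase, lowers the barrier, counted from the separated molecules, by 3.2 kcal/mol.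

Those are the shifts; how high do the barriers themselves stand, taken in the same order? The geometry's own level has a barrier of 11.4 kcal/mol in electronic energy above the separated molecules at B3LYP-D3(BJ)/def2-SVP in the gas phase. With the change of basis set, the calculation gives a barrier of 10.4 kcal/mol in electronic energy above the separated molecules at B3LYP-D3(BJ)/6-31G(d)//B3LYP-D3(BJ)/def2-SVP in the gas phase. With the dispersion correction removed as well, the value is a barrier of 19.2 kcal/mol in electronic energy above the separated molecules at B3LYP/6-31G(d)//B3LYP-D3(BJ)/def2-SVP in the gas phase. The other functional comes out at a barrier of 8.2 kcal/mol in electronic energy above the separated molecules at PBE0-D3(BJ)/def2-SVP//B3LYP-D3(BJ)/def2-SVP in the gas phase.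

One more question belongs here: what separates the two ends of the step, the starting molecules and the ring `CC(C)(Br)C1=CC(Cl)(Cl)C1=O`? Again in the same order, the geometry's own level has a reaction energy that comes to -59.5 kcal/mol in electronic energy between the separate, relaxed molecules of the two sides at B3LYP-D3(BJ)/def2-SVP in the gas phase. Next stands a reaction energy that comes to -62.0 kcal/mol in electronic energy between the separate, relaxed molecules of the two sides at B3LYP-D3(BJ)/6-31G(d)//B3LYP-D3(BJ)/def2-SVP in the gas phase. The level with the correction removed has a reaction energy that comes to -55.2 kcal/mol in electronic energy between the separate, relaxed molecules of the two sides at B3LYP/6-31G(d)//B3LYP-D3(BJ)/def2-SVP in the gas phase. The other functional closes the series with a reaction energy that comes to -68.9 kcal/mol in electronic energy between the separate, relaxed molecules of the two sides at PBE0-D3(BJ)/def2-SVP//B3LYP-D3(BJ)/def2-SVP in the gas phase.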